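Seeing `CC[C:5]#[N+:8][O-:1].Cl[CH:7]=[CH2:9]>>CC[C:5]1=[N:8][O:1][C@H:7](Cl)[CH2:9]1`, the first thought goes to which ends of the two molecules join up. As drawn, from left to right, this step is a 1,3-dipolar cycloaddition of a nitrile oxide to an alkene. Partner A is `CC[C:5]#[N+:8][O-:1]`, which bears O1, C5 and N8, and partner B is `[CH2:9]=[CH:7]Cl`, which bears C7 and C9.

As drawn, C5 carries the ethyl group and is tied to N8 by a triple bond. N8 bears a formal plus charge and O1 a formal minus charge. C7 carries the chlorine, and C9 is the bare methylene end of the double bond. Two bonds form, C5-C9 and O1-C7. C9-C7 drops to a single bond, and the triple bond C5-N8 becomes a double bond. The product ring runs through C5, N8, O1, C7 and C9, which makes five atoms, with the ethyl group still on C5 and the chlorine still on C7.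

The forecaster reasoned that C5 would be the electrophilic end of the nitrile oxide. It reasoned that C9 would be the more nucleophilic alkene carbon and the easier one to reach. The forecaster judged that the chlorine on C7 would neither strongly help nor strongly hinder the step. The forecaster thought the ethyl group on C5 would be a mild donor. The forecaster inferred its barrier from those two judgments. The forecaster reasoned that C5-C9 would form ahead of O1-C7 and would be the shorter bond at the transition state. The forecaster argued that the chlorine on C7 should slow the approach of O1 and leave O1-C7 stretched further. The forecaster pictured an early transition state with both forming bonds still long beside their product values.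

Now for the calculation, starting with the height of the climb. What follows is electronic energy at M06-2X/def2-TZVP on geometries from B3LYP-D3(BJ)/def2-SVP in the gas phase, with each barrier counted from the complex of the two partners, wherever nothing else is named. Two barriers come out of it. One is a 9.7 kcal/mol barrier at B3LYP-D3(BJ)/def2-SVP in the gas phase, in electronic energy, above the separated molecules. The other is a 20.9 kcal/mol barrier at M06-2X/def2-TZVP//B3LYP-D3(BJ)/def2-SVP in the gas phase, in electronic energy, above the complex of the two partners. The blind forecast of 14.0 kcal/mol for the barrier in electronic energy above the complex of the two partners at M06-2X/def2-TZVP//B3LYP-D3(BJ)/def2-SVP in the gas phase came out 6.9 kcal/mol too low. For the step as a whole, the calculation puts a reaction energy of -44.4 kcal/mol at M06-2X/def2-TZVP//B3LYP-D3(BJ)/def2-SVP in the gas phase, in electronic energy, between the minima at the two ends of the path.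

Then the geometry of the saddle point, taking one new bond at a time. For the carbon-carbon bond the optimised structures have C5-C9 measuring 1.51 Å at the product end of the path and C5-C9 measuring 2.15 Å at the transition state. The forecast of 2.22 Å for C5-C9 came out 0.07 Å too long, which counts as a hit. For the bond to oxygen they have O1-C7 measuring 1.40 Å at the product end of the path and O1-C7 measuring 2.40 Å at the transition state. The forecast of 2.42 Å for O1-C7 came out 0.02 Å too long, which counts as a hit.

The saddle point carries a single imaginary frequency of 413i cm-1. C5-C9 makes up 69% of the stretching of the two forming bonds in the imaginary mode, and O1-C7 makes up 31% of the stretching of the two forming bonds in the imaginary mode.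

What does each partner pay to reach its shape at the saddle point? The electronic distortion energy of partner B at B3LYP-D3(BJ)/def2-SVP in the gas phase, 4.2 kcal/mol, is smaller than that of partner A, 17.9 kcal/mol. Set against that cost, the calculation finds an electronic interaction energy of -12.5 kcal/mol between the two distorted partners at the transition state at B3LYP-D3(BJ)/def2-SVP in the gas phase.

The bond orders are of Wiberg's kind, in the IAO basis and the charges are IAO charges, at B3LYP-D3(BJ)/def2-SVP. Charge between the two molecules comes next: the saddle point has a net charge of -0.01 e on partner A at the transition state and a net charge of 0.01 e on partner B at the transition state. The bonds already present in the partners stand at a C5-N8 bond order of 2.10 at the transition state, a C9-C7 bond order of 1.63 and an N8-O1 bond order of 1.40.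

How far have the two new bonds come at the saddle point? They carry a C5-C9 bond order of 0.32 and an O1-C7 bond order of 0.21. The pair shows a synchronicity of 0.76 at the transition state. C5-C9 has made 32% of its change in bond order at the transition state, and O1-C7 has made 20% of its change in bond order. On average the two forming bonds stand at 26% of their change in bond order. The blind forecast that the transition state would be early holds: the saddle point is early.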